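What barrier separates these two partners from their product?

`Cn1c2c([c:8](c(c1=O)NC(c1ccc(cc1)OC)=O)[O-:9])cccc2.c1cc(ccc1F)[CH2:3][Br:5]>>c1cc(OC)ccc1C(=O)Nc1c(=O)n(C)c2ccccc2[c:8]1[O:9][CH2:3]c1ccc(F)cc1.[Br-:5]`

As drawn, the step is a substitution of halide by an aryloxide.

Which bonds have to change? In the substrate, the first species on the left, O9 carries the negative charge and is bonded to the ring carbon C8. In the fluorobenzyl bromide, the methylene carbon C3 carries Br5. In the product O9 is bonded to C3, and bromide stands apart as an anion. So O9-C3 forms and C3-Br5 breaks.

What sits beside the reacting atoms? C3 bears two hydrogens and a benzene ring with fluorine para to the methylene group. C8 has two ring neighbours: one carries the amide nitrogen, the other belongs to the fused benzene ring.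

How long are the two bonds at the saddle point? The optimised structures on either side of the step have C3-Br5 measuring 1.98 Å at the path's reactant end and O9-C3 measuring 1.45 Å at the end of the path. The transition state has O9-C3 measuring 2.02 Å and C3-Br5 at 2.49 Å in the transition structure.

How much bonding do those lengths carry? Throughout, GFN2-xTB gave both the charges and the Wiberg bond orders. The saddle point shows a bond order of 0.31 for O9-C3 in the transition state and a bond order of 0.46 for C3-Br5. O9 is bonded to C8 on both sides of the arrow, and that link has a bond order too. The calculation assigns a bond order of 1.33 for C8-O9.

Which partner gives electrons at the transition state? The substrate has given up charge at the saddle point, and the fluorobenzyl bromide has taken up charge at the saddle point.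

How high, then, is the barrier? In what follows, barriers count from the complex of both partners, in gas-phase free energy (low modes after Grimme, 1 atm and 298 K), if nothing else is said. The origin of both geometries and energies is OrbMol v2, which is a neural network potential. The step comes out with a barrier of 16.2 kcal/mol. The path began from a single starting conformer. The potential was trained to match ωB97M-V with def2-TZVPD.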